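Which bonds change in `C[Si](C)(C)C[C:3]([CH:9]=[CH2:2])=[N+:5]=[N-:8]>>C[Si](C)(C)C[C:3]1=[CH:9][CH2:2][N:8]=[N:5]1`, and what barrier does the step have in two kinds of calculation on one set of geometries?

As drawn, from left to right, this step is a 1,5-electrocyclisation of a vinyldiazo compound to a 3H-pyrazole.

One new bond has to be made, C2-N8, and none has to be broken. Three other bonds change their drawn order: C2-C9 drops to a single bond, C3-N5 drops to a single bond, and C9-C3 rises to a double bond. N5-N8 is drawn as a double bond on both sides of the arrow.

The reactant is an open chain of five reacting atoms, running C2, C9, C3, N5, N8. C2 is a terminal methylene carbon with two hydrogens, and C9 carries one hydrogen; these two carbons make up the vinyl group. N5 and N8 make up the diazo group, with a formal positive charge on N5 and a formal negative charge on N8, and N8 is the terminal atom of the chain. C3 holds the vinyl group and the diazo group and has no hydrogen. Its third substituent is a trimethylsilylmethyl group, in which a methylene carbon links C3 to a silicon atom bearing three methyl groups. This group stands outside the chain, two atoms away from C2 and from N8 along it.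

The new C2-N8 bond closes a five-membered ring in the product, which is neutral at every atom. C2 is now a ring methylene carbon bonded to N8, and the trimethylsilylmethyl group stays on C3.

Geometries from B3LYP-D3(BJ)/def2-SVP; on them electronic energies in the gas phase, barriers from the reactant at its lowest located minimum.

At B3LYP/def2-SVP this step's barrier is 23.3 kcal/mol, at B3LYP-D3(BJ)/def2-SVP 23.2 kcal/mol: a move by -0.1 kcal/mol.

The class's own record, 54 steps computed alike: a median move of -0.3 kcal/mol, eight of ten from -0.7 kcal/mol to -0.1 kcal/mol: this step lies at the upper edge of that span.

A small median move, -0.3 kcal/mol: what counts on a next step of this class computed alike is the allowance, 0.4 kcal/mol around the barrier at B3LYP/def2-SVP with the median added: it held in eight of ten or more of these steps.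

This step's own sum, 23.0 kcal/mol, misses its barrier at B3LYP-D3(BJ)/def2-SVP by 0.2 kcal/mol: within the allowance; with nothing added the two barriers lie 0.1 kcal/mol apart; this step is itself among the 54 steps counted.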